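Which bonds have to be made and broken in `CCC[C@@H:4](C)[C:1](=O)[N:7]=[N+:8]=[N-:6]>>CCC[C@@H:4](C)[N:7]=[C:1]=O.[N:8]#[N:6]`, and what barrier does that take?

The step drawn here, read from left to right, is a Curtius rearrangement.

Let us take the bonds by their labels. C4-N7 forms, while C4-C1 and N7-N8 break, so two bonds break and one new bond appears. Start with what each atom holds on the left. The reactant is an acyl azide: C1 is a carbonyl carbon, with a double bond to its oxygen and single bonds to C4 and N7. C4 is a stereocentre carrying a hydrogen, a methyl group, a propyl chain and C1. N7 is the inner nitrogen of the azide chain: it has C1 on one side and a double bond to N8 on the other. N8 carries the formal positive charge and a double bond to N6, and N6, the end of the chain, carries the formal negative charge. The molecule as a whole is neutral.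

On the right stand two molecules. One is the isocyanate: C4 now bears N7 where it bore C1, and C1-N7 rises to a double bond, so C1 sits between N7 and its oxygen with a double bond to each. The other is dinitrogen, made of N8 and N6, in which N8-N6 is drawn triple, against double on the left, and both formal charges are gone. The hydrogen, the methyl group and the propyl chain stay on C4, and the stereo mark at C4 is written the same on both sides, with N7 in the place of C1.

The geometries come from B3LYP-D3(BJ)/def2-SVP; the barriers, electronic energies in the gas phase, count from the reactant at its lowest located minimum. 29.9 kcal/mol at M06-2X/def2-TZVP, 26.2 kcal/mol at ωB97M-V/def2-TZVP: this step's barrier moves by -3.7 kcal/mol between the two. Its class, 203 steps computed alike, has a median of -3.8 kcal/mol for that change, with eight of ten from -4.3 kcal/mol to -3.4 kcal/mol: this step lies inside that span. A next step of this class computed alike: its barrier at M06-2X/def2-TZVP plus the class's median, give or take 0.5 kcal/mol, is what to expect at ωB97M-V/def2-TZVP: it held in eight of ten or more of these steps. For this step too the sum came within the allowance: 26.1 kcal/mol, 0.1 kcal/mol from its barrier at ωB97M-V/def2-TZVP.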